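Look at the chain with me. On seeing `C/[CH:3]=[C:6](O)/[C:1](O)=[N:5]\N`, the forecaster thought of a conjugated chain of four atoms that would fold back on itself. You can read the rest off the drawing: C3 carries a methyl group, C6 and C1 each carry a hydroxyl group, and N5 carries an amino group. In the product `C[C@H:3]1[N:5](N)[C:1](O)=[C:6]1O` these four atoms make a four-membered ring. C3-N5 forms. C6-C3 drops to a single bond, C1-C6 rises to a double bond, and C1-N5 drops to a single bond.

What did the forecaster make of the groups on the chain? It reasoned that they all push electron density into the chain, and it thought that this would change the cost of the closure only a little. The forecaster judged that the small ring with its double bond would make the product the less stable side. The forecaster argued that closures of related chains to such rings demand a great deal of energy, and it expected this one to stay close to them. How would the saddle point look? The forecaster concluded that it should be late, since the product was thought to lie above the reactant. The forecaster pictured the new bond as already tight, and it reasoned that nitrogen would make the gap smaller than between two carbon atoms.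

Now to the computed path. As to its form, the path has a single stage, and the reacting atoms form a ring of four atoms at the saddle point. Where do the two ends of the chain stand there? The optimised saddle point has C3-N5 measuring 2.26 Å at the transition state. On that distance, the forecast of 2.02 Å for C3-N5 came out 0.24 Å too short. For reference, the closed ring shows C3-N5 measuring 1.52 Å at the product end of the path.

How far have the bonds come? A word on terms: by bond order is meant the Wiberg bond order in the IAO basis, by charge the IAO charge, at B3LYP-D3(BJ)/def2-SVP. The calculation finds a bond order of 0.47 for C3-N5 at the transition state and a bond order of 1.20 for C6-C3. Along the rest of the chain you meet a bond order of 1.51 for C1-C6 and a bond order of 1.19 for C1-N5. For the new bond, C3-N5 has covered 47% of the way to its product bond order. The blind forecast that the transition state would be late does not hold: this is a central transition state.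

That leaves the energies, and you need the convention: unless something else is named, an energy here is an electronic energy at ωB97M-V/def2-TZVP on geometries from B3LYP-D3(BJ)/def2-SVP in the gas phase, and a barrier is counted from the minimum at the reactant end of the path. Between the two ends, the computed path has a reaction energy of 23.7 kcal/mol in electronic energy between the minima at the two ends of the path at ωB97M-V/def2-TZVP//B3LYP-D3(BJ)/def2-SVP in the gas phase. How high is the climb? It comes out as a barrier of 63.9 kcal/mol in electronic energy above the minimum at the reactant end of the path at ωB97M-V/def2-TZVP//B3LYP-D3(BJ)/def2-SVP in the gas phase. Set against that number, the blind forecast of 45.0 kcal/mol for the barrier in electronic energy above the minimum at the reactant end of the path at ωB97M-V/def2-TZVP//B3LYP-D3(BJ)/def2-SVP in the gas phase came out 18.9 kcal/mol too low.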